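The forecaster's first thought on `C/[N:8]=[N+:9](\C)[N-:4]C(=O)C(F)(F)F.COC(=O)O[CH:6]=[CH2:2]>>COC(=O)O[C@H:6]1[N:8](C)[N:9](C)[N:4](C(=O)C(F)(F)F)[CH2:2]1` was that the trifluoroacetyl group on N4 should pull charge from that nitrogen. It reasoned that the alkene with its carbonate oxygen should be rich in electrons and that the other molecule should be poor in them, so that the two should pair well.

As drawn, from left to right, this step is a 1,3-dipolar cycloaddition of an azimine to an alkene.

Partner A is `C/[N:8]=[N+:9](\C)[N-:4]C(=O)C(F)(F)F`, which bears N4, N8 and N9, and partner B is `[CH2:2]=[CH:6]OC(=O)OC`, which bears C2 and C6. As drawn, N4 carries the trifluoroacetyl group and the formal negative charge, N9 stands in the middle of the three nitrogens with the formal positive charge, and N8 and N9 each carry a methyl group. C6 carries the oxygen of the methoxycarbonyloxy group, and C2 is the methylene end of the alkene. Two bonds form, N8-C6 and N4-C2, and the product holds a ring of five atoms: C6, N8, N9, N4 and C2.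

How high should the barrier be? The forecaster reasoned that the pairing of partner A with partner B should keep the barrier fairly low.

Which new bond should be the shorter at the transition state? The forecaster pictured C2 as the more nucleophilic end of the alkene. It judged C2 the natural site for bond formation to the end of the dipole. It reasoned that C6 should be held back by the carbonate group it carries. The oxygen on C6 should also stabilise the electron deficiency building there once the other bond was ahead. N4-C2 should therefore be the more advanced bond, and N8-C6 should be considerably longer.

And how should the transition state look as a whole? The forecaster inferred from a low barrier and an exothermic ring closure that the transition state should resemble the reactants. Both new bonds should still be long there, and the alkene should have changed its shape only slightly. That would make it an early transition state.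

Now to the computed path from one side to the other. The saddle point between the two sides has a single imaginary frequency of 371i cm-1, and the path runs in one stage.

How long is N8-C6 at that point? The ring closes with N8-C6 measuring 1.44 Å at the product end of the path, and the saddle point has N8-C6 measuring 2.09 Å at the transition state. The forecast of 2.38 Å for N8-C6 came out 0.29 Å too long.

Then the other new bond. Here the ring closes with N4-C2 measuring 1.47 Å at the product end of the path, and the saddle point has N4-C2 measuring 2.08 Å at the transition state. The forecast of 2.10 Å for N4-C2 came out 0.02 Å too long, which counts as a hit. Set side by side, N8-C6 at the transition state, 2.09 Å, and N4-C2, 2.08 Å, are about the same.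

The next question concerns the electrons in these bonds, and by bond order is meant the Wiberg bond order in the IAO basis, by charge the IAO charge, at B3LYP-D3(BJ)/def2-SVP. How far have the two new bonds come? The optimised structure has N8-C6 with a bond order of 0.41 at the transition state and N4-C2 with a bond order of 0.39. N8-C6 stands at 38% of its change in bond order, and N4-C2 stands at 40% of its change in bond order. On average the two forming bonds stand at 39% of their change in bond order. The calculation assigns a synchronicity of 0.98 at the transition state. N4-C2 and N8-C6 are about equally far along at the transition state. In the motion across the saddle point, N8-C6 makes up 44% of the stretching of the two forming bonds in the imaginary mode, and N4-C2 makes up 56% of the stretching of the two forming bonds in the imaginary mode. Among the bonds already present in the partners, the same structure has N8-N9 with a bond order of 1.29 at the transition state, C6-C2 with a bond order of 1.44 and N9-N4 with a bond order of 1.19. As to the place of the saddle point along the path, the blind forecast that the transition state would be early holds: this is an early transition state.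

The last questions concern energy. Energies are given in electronic energy at ωB97M-V/def2-TZVP//B3LYP-D3(BJ)/def2-SVP in the gas phase, unless something else is named, and a barrier is counted from the separated molecules.

What does the whole step come to? From the two partners to the ring, the calculation arrives at a -53.6 kcal/mol reaction energy in electronic energy between the separate, relaxed molecules of the two sides at ωB97M-V/def2-TZVP//B3LYP-D3(BJ)/def2-SVP in the gas phase.

How high is the climb to the saddle point? With the saddle point and the minima on both sides kept as optimised at B3LYP-D3(BJ)/def2-SVP, the barrier in electronic energy above the separated molecules in the gas phase comes to 2.1 kcal/mol at B3LYP-D3(BJ)/6-31G(d), 9.5 kcal/mol at PBE0-D3(BJ)/def2-TZVP, 14.0 kcal/mol at ωB97X-D/def2-TZVP and 11.0 kcal/mol at ωB97M-V/def2-TZVP. The blind forecast of 14.0 kcal/mol for the barrier in electronic energy above the separated molecules at ωB97M-V/def2-TZVP//B3LYP-D3(BJ)/def2-SVP in the gas phase came out 3.0 kcal/mol too high.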